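A: Reading `C/[C:8]([N:9]=[N+:2]=[N-:1])=[N:5]\c1ccc(-c2ccccn2)cc1>>C[c:8]1[n:9][n:2][n:1][n:5]1-c1ccc(-c2ccccn2)cc1`, the one bond to make is N5-N1, and no bond breaks.

B: So the end of the azide has to reach the imine nitrogen?

A: Yes. N1 is the terminal azide nitrogen, with the formal negative charge as drawn. N2, next to it, bears the formal positive charge, and N9 links the azide to C8. N5 stands at the other end of the chain: it is double-bonded to C8 and carries the aryl group.

B: Then the chain runs from N5 through C8, N9 and N2 to N1, and joining its ends gives a ring. What size?

A: A ring of five atoms in the product as drawn: C8, N9, N2, N1 and N5. That ring is a tetrazole, with the methyl group on C8 and the aryl group on N5.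

B: Which bonds change besides N5-N1?

A: N5-C8 and N9-N2 drop to single bonds. C8-N9 gains double-bond character. N2-N1 goes from a double bond of the azide to a bond of the new ring.

B: How is the double bond N5-C8 drawn in the reactant?

A: The aryl group stands on the methyl side of that double bond, opposite the azide.

B: Does the aryl group take part in the bond changes?

A: Its bonds stay as drawn on both sides of the arrow: a phenyl ring on N5 with a pyridine ring at the para position, joined through the carbon beside the pyridine nitrogen. The methyl group on C8 also stays as drawn. Reactant and product are isomers: no atom enters or leaves.

B: So how high is the saddle point between these two structures?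

A: Energies are electronic, at B3LYP-D3(BJ)/def2-SVP; the barrier is counted from the minimum at the reactant end of the path; each number in a solvent rests on single points at the gas-phase geometries and is set against the gas phase; 0.5 kcal/mol or less counts as about the same. The calculation gives the closure of N5-N1 a barrier of 14.1 kcal/mol in the gas phase.

B: Acetonitrile lowers the barrier by 0.5 kcal/mol in the conductor-like model and lowers it by 1.1 kcal/mol in SMD: the first counts as about the same as in the gas phase.

A: Toluene lowers the barrier by 0.3 kcal/mol in the conductor-like model and lowers it by 0.9 kcal/mol in SMD: the first counts as about the same as in the gas phase.

B: Acetonitrile and toluene leave the barrier about where the other does, 0.2 kcal/mol apart, both in the conductor-like model.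

A: Charges are IAO charges. The labelled atoms are the ring atoms of the product as drawn, C8, N9, N2, N1 and N5; at them N5-N1 forms, C8-N9 gains double-bond character, N5-C8 and N9-N2 drop to single bonds and N2-N1 changes its order.

B: Signs aside, the labelled atoms bear 0.25 e less charge at the transition state than at the reactant end of the path. In every 100 steps computed alike whose labelled atoms bear over 0.10 e less charge, signs aside, at the transition state, acetonitrile in the conductor-like model lowers the barrier in 31, raises it in 34 and leaves it about the same in 35: this step belongs to the 35 with about the same barrier; in SMD acetonitrile lowers this step's barrier.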